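`[CH:9]#[N+:4][S-:7].C[C:6](C)=[CH:8]c1ccccc1Cl`

On the alkene, C6 carries two methyl groups, and C8 carries one hydrogen and a benzene ring with a chlorine on the ring carbon next to the point of attachment. In the other molecule, C9 bears one hydrogen, N4 in the middle carries the formal plus charge and S7 at the end carries the formal minus charge. Here is the reaction as drawn: `[CH:9]#[N+:4][S-:7].C[C:6](C)=[CH:8]c1ccccc1Cl>>C[C:6]1(C)[CH:9]=[N:4][S:7][C@@H:8]1c1ccccc1Cl`. As drawn, from left to right, this step is a 1,3-dipolar cycloaddition of a nitrile sulfide to an alkene.

Two bonds form, C9-C6 and S7-C8, while C9-N4 drops from a triple to a double bond and C6-C8 drops to a single bond. The product is a five-membered ring of C6, C9, N4, S7 and C8, with both methyl groups on C6 and the chlorinated benzene ring on C8.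

The saddle point and the minima on both sides were optimised at B3LYP-D3(BJ)/def2-SVP, and each further level here is a single point on those geometries. Anyone planning this step has two questions. How high is the barrier, and what does each level give for it? The level is B3LYP-D3(BJ)/def2-SVP in the gas phase and the energies are given in electronic energy, unless something else is named; a barrier is counted from the separated molecules. The calculation finds a 5.9 kcal/mol barrier in electronic energy above the separated molecules at B3LYP-D3(BJ)/def2-SVP in the gas phase for this step. Alongside it stands a -44.7 kcal/mol reaction energy in electronic energy between the separate, relaxed molecules of the two sides at B3LYP-D3(BJ)/def2-SVP in the gas phase.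

Which numbers come out when only the basis set is swapped? The step then shows a 5.9 kcal/mol barrier in electronic energy above the separated molecules at B3LYP-D3(BJ)/6-31G(d)//B3LYP-D3(BJ)/def2-SVP in the gas phase. Next to that barrier comes a -45.0 kcal/mol reaction energy in electronic energy between the separate, relaxed molecules of the two sides at B3LYP-D3(BJ)/6-31G(d)//B3LYP-D3(BJ)/def2-SVP in the gas phase. In electronic energy in the gas phase, the change from B3LYP-D3(BJ)/def2-SVP to B3LYP-D3(BJ)/6-31G(d)//B3LYP-D3(BJ)/def2-SVP moves the barrier, counted from the separated molecules, by 0.0 kcal/mol, which counts as about the same.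

Keep that basis set and drop the dispersion term: what then? The calculation now has a 15.4 kcal/mol barrier in electronic energy above the separated molecules at B3LYP/6-31G(d)//B3LYP-D3(BJ)/def2-SVP in the gas phase. The two ends of the step are separated by a -33.9 kcal/mol reaction energy in electronic energy between the separate, relaxed molecules of the two sides at B3LYP/6-31G(d)//B3LYP-D3(BJ)/def2-SVP in the gas phase. In electronic energy in the gas phase, the change from B3LYP-D3(BJ)/def2-SVP to B3LYP/6-31G(d)//B3LYP-D3(BJ)/def2-SVP raises the barrier, counted from the separated molecules, by 9.5 kcal/mol.

What does a second functional give on that basis set? Here the step has an 11.2 kcal/mol barrier in electronic energy above the separated molecules at M06-2X/6-31G(d)//B3LYP-D3(BJ)/def2-SVP in the gas phase. Beside it stands a -49.1 kcal/mol reaction energy in electronic energy between the separate, relaxed molecules of the two sides at M06-2X/6-31G(d)//B3LYP-D3(BJ)/def2-SVP in the gas phase. In electronic energy in the gas phase, the change from B3LYP-D3(BJ)/def2-SVP to M06-2X/6-31G(d)//B3LYP-D3(BJ)/def2-SVP raises the barrier, counted from the separated molecules, by 5.3 kcal/mol.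

One basis set remains for that second functional. With it the step has an 11.3 kcal/mol barrier in electronic energy above the separated molecules at M06-2X/6-311+G(d,p)//B3LYP-D3(BJ)/def2-SVP in the gas phase. The two ends of the step now lie apart by a -48.0 kcal/mol reaction energy in electronic energy between the separate, relaxed molecules of the two sides at M06-2X/6-311+G(d,p)//B3LYP-D3(BJ)/def2-SVP in the gas phase. In electronic energy in the gas phase, the change from B3LYP-D3(BJ)/def2-SVP to M06-2X/6-311+G(d,p)//B3LYP-D3(BJ)/def2-SVP raises the barrier, counted from the separated molecules, by 5.4 kcal/mol.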